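I start from the drawing: `[CH:6]#[N+:1][S-:4].CC[C:2](C=O)=[CH2:3]>>CC[C@@:2]1(C=O)[S:4][N:1]=[CH:6][CH2:3]1`. C2 carries an ethyl group and an aldehyde group. C3 is a bare methylene end. C6 carries one hydrogen and is triple-bonded to N1. N1 has a formal plus charge and S4 a formal minus charge. Two bonds form, C6-C3 and S4-C2. C3-C2 drops to a single bond, and C6-N1 to a double bond. The product `CC[C@]1(C=O)CC=NS1` holds a five-membered ring. The step drawn here, read from left to right, is a 1,3-dipolar cycloaddition of a nitrile sulfide to an alkene.

How high is the climb? From the structures alone, the forecaster reasoned that this dipole was high in energy and weakly bound. It reasoned that the aldehyde group would lower the alkene orbitals and speed the addition. The forecaster concluded that the step would be fast. I take that expectation with me and go to the numbers.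

I fix my terms now: energies are given in electronic energy at ωB97M-V/def2-TZVP//B3LYP-D3(BJ)/def2-SVP in the gas phase, unless something else is named, and a barrier is counted from the separated molecules. The calculation gives a 7.7 kcal/mol barrier in electronic energy above the separated molecules at ωB97M-V/def2-TZVP//B3LYP-D3(BJ)/def2-SVP in the gas phase. The blind forecast of 10.0 kcal/mol for the barrier in electronic energy above the separated molecules at ωB97M-V/def2-TZVP//B3LYP-D3(BJ)/def2-SVP in the gas phase was 2.3 kcal/mol too high.

Where does the count start? A second count gives an 11.0 kcal/mol barrier in electronic energy above the complex of the two partners at ωB97M-V/def2-TZVP//B3LYP-D3(BJ)/def2-SVP in the gas phase. I want the gap between the two zeros as well. For the optimisation level itself I note a 2.2 kcal/mol barrier in electronic energy above the separated molecules at B3LYP-D3(BJ)/def2-SVP in the gas phase. Counted from the complex of the two partners the barrier in electronic energy at B3LYP-D3(BJ)/def2-SVP in the gas phase is 4.5 kcal/mol higher than counted from the separated molecules. The depth of the complex is no sharp number here: in a double-zeta basis close partners borrow each other's basis functions, and that lowers both the complex and the transition state by a few kcal/mol against the separated molecules.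

Now I keep the geometries and change the level. On the geometries optimised at B3LYP-D3(BJ)/def2-SVP, the saddle point's and those of the minima on both sides, the barrier in electronic energy above the separated molecules in the gas phase comes to 2.2 kcal/mol at B3LYP-D3(BJ)/def2-SVP, 9.5 kcal/mol at B3LYP/6-31G(d), 6.9 kcal/mol at M06-2X/6-31G(d), 8.0 kcal/mol at ωB97X-D/6-311+G(d,p) and 7.7 kcal/mol at ωB97M-V/def2-TZVP. I take the shifts one by one. Set against B3LYP-D3(BJ)/def2-SVP, B3LYP/6-31G(d)//B3LYP-D3(BJ)/def2-SVP raises the barrier, counted from the separated molecules, by 7.4 kcal/mol, both in electronic energy in the gas phase. Next, set against B3LYP-D3(BJ)/def2-SVP, M06-2X/6-31G(d)//B3LYP-D3(BJ)/def2-SVP raises the barrier, counted from the separated molecules, by 4.7 kcal/mol, both in electronic energy in the gas phase. And set against B3LYP-D3(BJ)/def2-SVP, ωB97X-D/6-311+G(d,p)//B3LYP-D3(BJ)/def2-SVP raises the barrier, counted from the separated molecules, by 5.8 kcal/mol, both in electronic energy in the gas phase.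

Where does the step lead? The forecaster reasoned that a carbon-carbon pi bond and the weak third bond of the dipole would be traded for two new bonds. It expected that exchange to be strongly downhill. I commit to the two ends of the path now.

The path has a -47.7 kcal/mol reaction energy in electronic energy between the minima at the two ends of the path at ωB97M-V/def2-TZVP//B3LYP-D3(BJ)/def2-SVP in the gas phase. The optimisation level has a -39.5 kcal/mol reaction energy in electronic energy between the minima at the two ends of the path at B3LYP-D3(BJ)/def2-SVP in the gas phase. The separate molecules show a -51.0 kcal/mol reaction energy in electronic energy between the separate, relaxed molecules of the two sides at ωB97M-V/def2-TZVP//B3LYP-D3(BJ)/def2-SVP in the gas phase. The blind forecast of -52.0 kcal/mol for the reaction energy in electronic energy between the separate, relaxed molecules of the two sides at ωB97M-V/def2-TZVP//B3LYP-D3(BJ)/def2-SVP in the gas phase was 1.0 kcal/mol too low, which counts as a hit.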